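`c1ccc([C:6]2=[N:8][C@H:3](c3ccccc3)[CH2:2]2)cc1`

A phenyl group sits on C6 and another on C3, the two carbons next to N8 in the ring, while C2, the carbon that joins them on the other side, carries two hydrogens and nothing else: `c1ccc([C:6]2=[N:8][C@H:3](c3ccccc3)[CH2:2]2)cc1>>c1ccc([C:6](/[N:8]=[CH:3]/c2ccccc2)=[CH2:2])cc1`. The step drawn here, read from left to right, is a four-electron ring opening of a 1-azetine. The reactant has one four-membered ring, made of C6, N8, C3 and C2. C6 is drawn with a double bond to N8 and a single bond to C2, and its phenyl group is its third substituent. N8 carries neither a hydrogen nor a group: its bonds to C6 and C3 are all it has. C3 bears one hydrogen beside its phenyl group and is the one stereocentre of the reactant, drawn with a defined configuration. C6 and C3 stand across the ring from each other, with N8 on one side and C2 on the other. One bond breaks in this step: C2-C3, the single bond from the methylene carbon to the carbon with the phenyl group. No hydrogen changes its carbon. C2-C6 rises to a double bond, which leaves C2 as a methylene end and C6 with its phenyl group. N8-C3 rises to a double bond, and C6-N8 drops to a single bond. The product is an open chain. In it, C3 bears its phenyl group and one hydrogen and is no stereocentre, and the new double bond at C3 is drawn with C6 and that phenyl group on opposite sides. Both barriers are electronic energies in the gas phase, counted from the reactant at its lowest located minimum, on geometries from B3LYP-D3(BJ)/def2-SVP. This step's barrier is 26.8 kcal/mol at B3LYP-D3(BJ)/def2-SVP and 30.9 kcal/mol at ωB97M-V/def2-TZVP: it moves by +4.1 kcal/mol. Over 328 steps of the class, computed alike, that change has a median of +3.7 kcal/mol; its middle eight tenths run from +2.7 kcal/mol to +5.3 kcal/mol: this step lies inside that span. A next step of this class computed alike: its barrier at B3LYP-D3(BJ)/def2-SVP plus the class's median, give or take 1.6 kcal/mol, is what to expect at ωB97M-V/def2-TZVP: it held in eight of ten or more of these steps. For this step too the sum came within the allowance: 30.5 kcal/mol, 0.4 kcal/mol from its barrier at ωB97M-V/def2-TZVP.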